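`C[B:3](C)[C@H:7]1[CH:9]=[CH:4][CH:1]=[C:6]1c1ccccc1F>>C[B:3](C)[C@@H:9]1[CH:7]=[C:6](c2ccccc2F)[CH:1]=[CH:4]1`

`C[B:3](C)[C@H:7]1[CH:9]=[CH:4][CH:1]=[C:6]1Br>>C[B:3](C)[C@@H:9]1[CH:7]=[C:6](Br)[CH:1]=[CH:4]1`

As drawn, from left to right, either reaction is a [1,5]-sigmatropic shift of a boryl group around a cyclopentadiene ring.

Same in the 2-fluorophenyl member and the bromo member: a five-membered carbon ring with two double bonds and one saturated carbon, and that saturated carbon carries a dimethylboryl group and one hydrogen. Labelled, the ring runs C7, C9, C4, C1, C6 and closes back onto C7. The boron is B3, bonded to C7 at the start, and the double bonds as drawn are C9-C4 and C1-C6. The one bond that forms is B3-C9 and the one that breaks is B3-C7; C7 and C9 are ring neighbours. Around the ring, C9-C4 drops to a single bond, C1-C6 drops to a single bond, C7-C6 rises to a double bond and C4-C1 rises to a double bond.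

The one group that is changed stands on C6: a 2-fluorophenyl ring in the 2-fluorophenyl member, a bromine atom in the bromo member. C6 has no bond to boron on either side of the arrow. It is the ring neighbour of C7, the atom that loses the boron, and one atom further from C9, the atom that takes it up. Each product is an isomer of its reactant: C9 is now the saturated carbon with the boryl group and a hydrogen, and C7 lies between C9 and the group-bearing C6.

No lower barrier is named where the two lie within 1.0 kcal/mol; both kinds of energy rest on the geometries computed at B3LYP-D3(BJ)/def2-SVP, and the harmonic frequencies are computed there too; the numbers compared are barriers at B3LYP-D3(BJ)/def2-SVP in the gas phase; the zero of both barriers is the reactant at its lowest located minimum; 298.15 K and 1 atm, ideal gas, are the conditions of the free energies.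

The 2-fluorophenyl member's barrier stands at 6.0 kcal/mol and the bromo member's at 4.7 kcal/mol in electronic energy; the bromo member's is the lower by 1.3 kcal/mol.

For the 2-fluorophenyl member the barrier in free energy is 6.7 kcal/mol, for the bromo member it is 5.5 kcal/mol: the bromo member has the lower barrier, by 1.2 kcal/mol.

Between electronic energy and free energy the two barriers move by +0.7 kcal/mol (the 2-fluorophenyl member) and +0.8 kcal/mol (the bromo member); the bromo member's barrier less the 2-fluorophenyl member's makes a gap of -1.3 kcal/mol before the change and of -1.2 kcal/mol after, a move of 0.1 kcal/mol.

For the 71 pairs counted in this class, which 53 reactions make up, the sizes of the moves have these medians: 0.6 kcal/mol for a barrier, 0.3 kcal/mol for a gap; for eight of ten gaps the move is 0.7 kcal/mol or less; among the 45 pairs with a called gap in electronic energy the order is the same in free energy for 36, the other way round for none and too close to call for 9; this pair is one of those counted.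

For a further pair of this class, the gap in free energy is usually found within 0.7 kcal/mol of the gap in electronic energy; against a gap's 0.3 kcal/mol, a barrier's own median move is 0.6 kcal/mol: twice as much or more; the 0.7 kcal/mol comes from the spread of the gaps' moves and says nothing of the error of the harmonic treatment.

This pair's own move of the gap, 0.1 kcal/mol, lies within the 0.7 kcal/mol that covers eight cases of ten; the order of the two holds, with the bromo member the lower in electronic energy as in free energy.

How often such an estimate holds was counted on some computed cases of the class; for further cases it may hold less often.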